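`C/[N:4]=[CH:5]/[O:3][C:2](=O)c1ccc(C(F)(F)F)cc1>>C[N:4]([CH:5]=[O:3])[C:2](=O)c1ccc(C(F)(F)F)cc1`

`C/[N:4]=[CH:5]/[O:3][C:2](=O)c1ccccc1>>C[N:4]([CH:5]=[O:3])[C:2](=O)c1ccccc1`

As drawn, from left to right, either reaction is a Mumm rearrangement.

The single change between the two structures lies on the aromatic ring: the 4-(trifluoromethyl)phenyl member carries a trifluoromethyl group para to the ring carbon bonded to C2, and the phenyl member carries a hydrogen atom at that position. Each reactant is built in the same way. C2 is a carbonyl carbon that bears the aromatic ring and is bonded to O3. O3 is bonded in turn to C5, which bears one hydrogen atom and is joined by a double bond to N4, and N4 carries a methyl group. In both members, N4-C2 forms and O3-C2 breaks, which carries the acyl group from O3 to N4. C5-O3 rises to a double bond, and C5-N4 drops to a single bond. The aromatic ring stands directly on C2, an atom that gains one bond and loses another, while the changed position lies further off: it is three ring bonds from the ring carbon bonded to C2, and it is neither a reacting atom nor next to one. Each product is an imide in which N4 carries the methyl group, the acyl group through C2, and a formyl group made up of C5 and O3.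

Either member's barrier starts from the reactant at its lowest located minimum; a gap is called only where it is larger than 1.0 kcal/mol; both kinds of energy rest on the geometries computed at B3LYP-D3(BJ)/def2-SVP, and the harmonic frequencies are computed there too; the level and the medium stay the same throughout: B3LYP-D3(BJ)/def2-SVP, in the gas phase; 298.15 K and 1 atm, ideal gas, are the conditions of the free energies.

The 4-(trifluoromethyl)phenyl member's barrier stands at 22.4 kcal/mol and the phenyl member's at 22.7 kcal/mol in electronic energy; with 0.3 kcal/mol between the two, the barriers are too close to call.

The barriers in free energy are 21.2 kcal/mol for the 4-(trifluoromethyl)phenyl member and 22.3 kcal/mol for the phenyl member, a gap of 1.1 kcal/mol with the 4-(trifluoromethyl)phenyl member as the lower.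

From electronic energy to free energy the 4-(trifluoromethyl)phenyl member's barrier moves by -1.2 kcal/mol and the phenyl member's by -0.4 kcal/mol; the gap, the phenyl member's barrier less the 4-(trifluoromethyl)phenyl member's, goes from +0.3 kcal/mol to +1.1 kcal/mol: a move of 0.8 kcal/mol.

With 136 pairs of 109 reactions of this class counted, by size, the median move is 0.2 kcal/mol for a barrier and 0.3 kcal/mol for a gap, and eight gaps of ten move by 0.6 kcal/mol or less; among the 70 pairs with a called gap in electronic energy the order is the same in free energy for 66, the other way round for none and too close to call for 4; the count takes in this pair too.

With a further pair of the class in view, the gap in free energy is usually found within 0.6 kcal/mol of the gap in electronic energy; the barriers themselves move no further in this class: 0.2 kcal/mol in the median against 0.3 kcal/mol; these numbers leave aside how near the harmonic treatment comes to the truth.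

This pair's own move of the gap, 0.8 kcal/mol, lies beyond the 0.6 kcal/mol that covers eight cases of ten; in electronic energy the two are too close to call; in free energy the 4-(trifluoromethyl)phenyl member has the lower barrier.

How often such an estimate holds was counted on some computed cases of the class; for further cases it may hold less often.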